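On the azide `N#CC[N:9]=[N+:6]=[N-:4]`, a methylene group carrying a cyano group sits on N9, the end nitrogen of the chain N9, N6, N4. On the alkyne `[CH:2]#[C:1]c1ccccn1`, C1 bears a pyridine ring, attached through the ring carbon next to the ring nitrogen, and C2, the other alkyne carbon, bears a hydrogen. The change as drawn is `N#CC[N:9]=[N+:6]=[N-:4].c1ccc([C:1]#[CH:2])nc1>>N#CC[n:9]1[n:6][n:4][c:1](-c2ccccn2)[cH:2]1`. The step drawn here, read from left to right, is a 1,3-dipolar cycloaddition of an azide to an alkyne. The azide is drawn with a formal positive charge on N6, the middle nitrogen, and a formal negative charge on N4, the terminal nitrogen, which carries no substituent. N9 bonds to C2, the alkyne carbon with the hydrogen, and the new bond N9-C2 forms. At the other end of the azide, N4 bonds to C1, the alkyne carbon with the pyridine ring, and the new bond N4-C1 forms. The product `N#CC[n:9]1[cH:2][c:1](-c2ccccn2)[n:4][n:6]1` has a five-membered ring of three nitrogens and two carbons, with the atoms in the order N9, N6, N4, C1, C2, and it is drawn with no formal charges. One level serves throughout, B3LYP-D3(BJ)/def2-SVP, and the energies are electronic; a solvent model enters by single points alone, on the geometries optimised in the gas phase; every barrier is taken from the separated molecules. This step's barrier stands at 13.7 kcal/mol in the gas phase and at 15.2 kcal/mol in a conductor-like polarizable continuum model of acetonitrile, a shift of +1.5 kcal/mol with the change of medium. Taking the 486 counted steps of the class together, a median shift of +2.0 kcal/mol is found, and a span of +1.0 kcal/mol to +3.1 kcal/mol for eight of ten; this step belongs to those counted and lies within that span. Where a further step of this class comes in, add 2.0 kcal/mol to its barrier in the gas phase to estimate the one in the conductor-like model of acetonitrile; the margin on that is 1.1 kcal/mol (so far does the span reach from its median); the margin takes up the spread of the shift: how near a continuum model comes to a real solvent is another matter; at 1.1 kcal/mol the margin is over half of the median's 2.0 kcal/mol: the rule says which way the barrier shifts rather than how far. Worked through for this step, 13.7 kcal/mol plus 2.0 kcal/mol equals 15.7 kcal/mol, beside 15.2 kcal/mol computed in the conductor-like model of acetonitrile; the gap, 0.5 kcal/mol, lies inside the margin; had nothing been added, 1.5 kcal/mol would lie between the two.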